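The forecaster could see the two drawn structures, the list of bonds that change, and the method that was going to be used. It could see no energy, no distance and no bond order. The starting material is `C/[CH:4]=[CH:9]/[CH2:2][O:7]/[CH:3]=[CH:8]\C(N)=O`, an allyl vinyl ether with a methyl group on C4 and a primary amide group on C8. The product is `C[C@H:4]([CH:9]=[CH2:2])[C@@H:8](C(N)=O)[CH:3]=[O:7]`, an aldehyde that still carries the amide. Reading one structure against the other, O7-C2 breaks and C8-C4 forms. C3-O7 rises to a double bond and C2-C9 rises to a double bond. C8-C3 drops to a single bond, and C9-C4 drops to a single bond. The six reacting atoms C2, C9, C4, C8, C3 and O7 can close a ring, and the saddle point that was located has this six-membered ring in a chair shape, with the amide carbonyl group s-trans to the reacting C8-C3 double bond.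

From these structures the forecaster reasoned toward a barrier by starting with the unsubstituted parent ether. It thought the amide on C8 would steady the charge separation that should develop as the carbon-oxygen bond stretches. The forecaster concluded that the barrier should therefore lie somewhat under that of the parent. The methyl group on C4 was expected to stretch the forming carbon-carbon contact slightly, and the forecaster assumed that it would do next to nothing to the barrier. On the geometry, the forecaster argued that the cyclic array would force both bond changes to be in progress at once. It expected the amide to push the saddle point toward a more dissociative look. The forecaster judged that such distances would look neither like the reactant nor like the product, and its guess for the position was central.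

Now to the optimised geometry, starting with the ether bond. The path starts with O7-C2 at 1.46 Å at the reactant end of the path, and the saddle point has O7-C2 at 2.04 Å at the transition state. On this breaking bond, the forecast of 1.98 Å for O7-C2 is 0.06 Å shorter than the calculated value and counts as a hit. The new carbon-carbon contact comes next: the saddle point shows C8-C4 at 2.49 Å, and the path ends with C8-C4 at 1.57 Å at the product end of the path. The blind forecast of 2.30 Å for C8-C4 at the transition state is 0.19 Å shorter than the calculated value.

Distances say where the atoms are; how much bonding is left between them is a separate question. For that question, the bond orders are of Wiberg's kind, in the IAO basis and the charges are IAO charges, at B3LYP-D3(BJ)/def2-SVP. The two sigma bonds appear as O7-C2 with a bond order of 0.35 at the transition state and C8-C4 with a bond order of 0.24. Expressed as progress, O7-C2 has covered 61% of the way to its product bond order, while C8-C4 has covered 25% of the way to its product bond order. The four bonds around the ring that exchange single and double character stand as C3-O7 with a bond order of 1.41, C2-C9 with a bond order of 1.44 and C8-C3 with a bond order of 1.48, joined by C9-C4 with a bond order of 1.49. As for the sequence, along the path O7-C2 changes before C8-C4, and the path runs in one stage. For the pair of sigma bonds, on average the two forming and breaking bonds stand at 43% of their change in bond order at the transition state. Regarding where the saddle point sits between the two ends, the blind forecast that the transition state would be central holds: this is a central transition state.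

What remains is the energy. One convention applies: energies are given in electronic energy at ωB97M-V/def2-TZVP//B3LYP-D3(BJ)/def2-SVP in the gas phase, unless something else is named, and a barrier is counted from the reactant at its lowest located minimum. The rearrangement comes out with a -14.7 kcal/mol reaction energy in electronic energy between the separate, relaxed molecules of the two sides at ωB97M-V/def2-TZVP//B3LYP-D3(BJ)/def2-SVP in the gas phase. A check with other functionals on the same geometries is available: keeping the structures of the saddle point and of the minima on both sides as B3LYP-D3(BJ)/def2-SVP gave them, the barrier in electronic energy above the reactant at its lowest located minimum in the gas phase is 20.8 kcal/mol at B3LYP-D3(BJ)/def2-SVP, 25.1 kcal/mol at B3LYP/6-31G(d), 26.6 kcal/mol at M06-2X/6-311+G(d,p), 27.8 kcal/mol at M06-2X/def2-TZVP and 26.6 kcal/mol at ωB97M-V/def2-TZVP. A continuum solvent was tried as well, and going from the gas phase to the SMD (solvation model based on density) continuum model of toluene at B3LYP-D3(BJ)/def2-SVP, in electronic energy, moves the barrier, counted from the reactant at its lowest located minimum, by 0.8 kcal/mol, which counts as about the same. The climb to the chair saddle point is a 26.6 kcal/mol barrier in electronic energy above the reactant at its lowest located minimum at ωB97M-V/def2-TZVP//B3LYP-D3(BJ)/def2-SVP in the gas phase. The blind forecast of 25.5 kcal/mol for the barrier in electronic energy above the reactant at its lowest located minimum at ωB97M-V/def2-TZVP//B3LYP-D3(BJ)/def2-SVP in the gas phase lies 1.1 kcal/mol under the calculated value and counts as a hit.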